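`CC[CH:1]=[N+:3]=[N-:6].COB(OC)[C:4]#[CH:9]`

Let us draw the ring in which everything happens: C1, N3, N6, C9 and C4, five atoms, and these five form the ring at the transition state. Three of them come from the diazo compound `CC[CH:1]=[N+:3]=[N-:6]`, where C1 carries the ethyl group and a hydrogen, N3 bears the formal positive charge and N6, at the end of the chain, the formal negative one. The other two come from the alkyne `COB(OC)[C:4]#[CH:9]`, where C4 carries the boron with its two methoxy groups and C9 is the end that holds a hydrogen.

The product is `CC[C@H:1]1[N:3]=[N:6][CH:9]=[C:4]1B(OC)OC`. Reading it against the starting pair, we see two new bonds: C1-C4 forms, and N6-C9 forms. With these two the ring closes. Inside it, C1-N3 drops to a single bond, and the triple bond C4-C9 drops to a double bond. C1 ends up with four different neighbours, and the boron group stays on C4, next to that carbon.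

So we have our questions on the board. Where on the path does the transition state lie? How high is it? How far have the two new bonds come when we get there? And do the bonds change in a single sweep, or is there a pause on the way?

We need two conventions to go on. On the bonds, bond orders are Wiberg bond orders in the IAO basis. On the energies, barriers are counted from the complex of the two partners; unless something else is named they are given in electronic energy, in the gas phase, at B3LYP-D3(BJ)/def2-SVP.

Now we walk from the reactant end. The thing to watch is the pair of gaps, from C1 to C4 on one side of the ring and from N6 to C9 on the other. We stop at the top of the profile, where the calculation finds that at 38% of the stretch of the path in which the bonds change the electronic energy at B3LYP-D3(BJ)/def2-SVP in the gas phase is 15.5 kcal/mol above the complex of the two partners, with C1-C4 at 2.32 Å (bond order 0.28), N6-C9 at 2.16 Å (0.33). This is the saddle point itself: the transition state comes at 38% of the stretch of the path in which the bonds change. As for its character, judged by how far the bond changes have come, the transition state is early. Comparing the two new bonds there, N6-C9 and C1-C4 are about equally far along at the transition state.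

The height of that point is then a 15.5 kcal/mol barrier in electronic energy above the complex of the two partners at B3LYP-D3(BJ)/def2-SVP in the gas phase. A single-point energy on the same geometry yields a 17.5 kcal/mol barrier in electronic energy above the complex of the two partners at ωB97M-V/def2-TZVP//B3LYP-D3(BJ)/def2-SVP in the gas phase.

Past the top we keep our eyes on the same two gaps and ask where each one crosses its midpoint. On the carbon side, C1-C4 reaches half of its change at 54% of the stretch of the path in which the bonds change. On the nitrogen side, N6-C9 reaches half of its change at 54% of that stretch. On the question of a pause, along the path the bonds change in one stage.

What remains is to see what the ring looks like close to the product end, and where the energy stands once both gaps have come down to bonding distance. In the computed path, at 96% of the stretch of the path in which the bonds change the electronic energy at B3LYP-D3(BJ)/def2-SVP in the gas phase is 32.1 kcal/mol below the complex of the two partners, with C1-C4 at 1.62 Å (bond order 0.93), N6-C9 at 1.52 Å (1.02).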